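In `COc1cccc([C:8]2=[CH:5][CH2:6][C:2](=[O:9])[C@H:3]2C)c1>>COc1cccc(/[C:8]([CH:5]=[CH2:6])=[CH:3]/C)c1.[C-:2]#[O+:9]` the bonds to be broken are C6-C2 and C3-C2. As drawn, from left to right, this step is a cheletropic loss of carbon monoxide from a cyclic ketone to a diene. The left side is one molecule, a ring of five carbon atoms that contains a ketone. Going round by label, C2 is the carbonyl carbon, double-bonded to O9 and singly bonded to its ring neighbours C6 and C3. C6 is a methylene carbon joined to C5, C5 bears one hydrogen and is double-bonded to C8, and C8 closes the ring through a single bond to C3. C3 bears one hydrogen and a methyl group, and it is a stereocentre with its configuration drawn. C8 bears a phenyl ring with a methoxy group meta to the point of attachment. No bond joins atoms that were unbonded on the left. The right side holds two molecules. One is carbon monoxide, made up of C2 and O9, drawn with a triple bond, a formal negative charge on C2 and a formal positive charge on O9. The other is an open-chain diene, in which C6-C5 rises to a double bond, C8-C3 rises to a double bond, and C5-C8 drops to a single bond. C6 is a methylene end in this diene, and C8 is joined to the vinyl group made up of C5 and C6. The C8-C3 double bond is drawn with a defined geometry. Electronic energies in the gas phase are used throughout; a reaction energy is the difference between the separate, relaxed molecules of the two sides; the geometries come from B3LYP-D3(BJ)/def2-SVP and stay the same at both levels. From B3LYP-D3(BJ)/def2-SVP to ωB97M-V/def2-TZVP this step's reaction energy goes from 31.8 kcal/mol to 26.8 kcal/mol; that is a shift of -5.0 kcal/mol. Within the class, over 454 counted steps, the shift has its median at -4.6 kcal/mol; -6.5 kcal/mol to -3.4 kcal/mol holds eight of ten; among those counted, this step lies inside that span. For a further step in this class, take 4.6 kcal/mol off its reaction energy at B3LYP-D3(BJ)/def2-SVP to estimate the one at ωB97M-V/def2-TZVP, with a margin of 1.9 kcal/mol, as far as that span reaches from the median; it is the shift's spread that the margin measures: how near either level comes to the true value is another matter. Worked on this step, 31.8 kcal/mol less 4.6 kcal/mol makes 27.2 kcal/mol, where ωB97M-V/def2-TZVP gives 26.8 kcal/mol; the difference, 0.4 kcal/mol, is inside the margin.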